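`C[CH:7]=[C:4]=O.FC(F)(F)[CH:5]=[O:3]>>C[C@@H:7]1[C:4](=O)[O:3][C@H:5]1C(F)(F)F`

`O=[C:4]=[CH:7]F.FC(F)(F)[CH:5]=[O:3]>>O=[C:4]1[C@@H:7](F)[C@H:5](C(F)(F)F)[O:3]1`

Read from left to right, both reactions drawn here are of one class: each is a [2+2] cycloaddition of a ketene with a carbonyl compound to a beta-lactone.

The single change between the two structures is the group on C7: the methyl member carries a methyl group there, and the fluoro member carries a fluorine atom. C7 also bears one hydrogen and is the terminal carbon of the ketene. It is doubly bonded to C4, which in turn is doubly bonded to the ketene oxygen. The ketene is thus methylketene in the methyl member and fluoroketene in the fluoro member. The partner is the same in each reaction: trifluoroacetaldehyde, whose carbonyl group consists of C5 and O3, with C5 bearing one hydrogen and the trifluoromethyl group. In each member, two bonds form: C7-C5 and C4-O3. C7-C4 drops to a single bond, and C5-O3 drops to a single bond. No atom leaves either reactant. The varied group stands directly on a reacting atom, C7, which is one end of the new bond C7-C5. The trifluoromethyl group stands on C5, the other end of that bond. Each product is a lactone with a four-membered ring. The ring runs through C7, C4, O3 and C5, and the ketene oxygen remains outside it as the carbonyl oxygen on C4.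

One set of geometries, from the gas phase, serves both media; all barriers here are electronic energies from one level, B3LYP-D3(BJ)/def2-SVP; which barrier is the lower is said only for gaps over 1.0 kcal/mol; the two barriers have the same kind of zero: the separated molecules. The methyl member's barrier stands at 15.5 kcal/mol and the fluoro member's at 7.3 kcal/mol in the gas phase; the gap is 8.2 kcal/mol, and the lower barrier is the fluoro member's. In a conductor-like polarizable continuum model of acetonitrile the calculation gives 14.8 kcal/mol for the methyl member and 9.0 kcal/mol for the fluoro member: the fluoro member has the lower barrier, by 5.8 kcal/mol. The change from the gas phase to the conductor-like model of acetonitrile moves the methyl member's barrier by -0.7 kcal/mol and the fluoro member's by +1.7 kcal/mol; the fluoro member's barrier less the methyl member's makes a gap of -8.2 kcal/mol before the change and of -5.8 kcal/mol after, a move of 2.4 kcal/mol. Among 455 counted pairs that 355 reactions of the class form, by size, the median move is 0.9 kcal/mol for a barrier and 0.7 kcal/mol for a gap, and eight gaps of ten move by 1.5 kcal/mol or less; 332 of the pairs have a gap that is called in the gas phase: in the conductor-like model of acetonitrile the order is kept in 306 of these, turned round in 5 and too close to call in 21; this pair is one of those counted. With a further pair of the class in view, carry the gap over from the gas phase to the conductor-like model of acetonitrile unchanged and allow 1.5 kcal/mol, which covers eight cases of ten; the barriers themselves move somewhat further: 0.9 kcal/mol in the median against 0.7 kcal/mol, less than twice as far; these numbers are on the change of medium alone, not on how true the continuum model is. With 2.4 kcal/mol, the move of this pair's gap lies beyond the allowance of 1.5 kcal/mol; the order of the two holds, with the fluoro member the lower in the gas phase as in the conductor-like model of acetonitrile.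

How often such an estimate holds was counted on some computed cases of the class; for further cases it may hold less often.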